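In `CCC(=O)[C:4]1=[CH:5][CH2:2][N:7]=[N:1][C@@H:8]1C>>CCC(=O)/[C:4]([CH:5]=[CH2:2])=[CH:8]\C.[N:7]#[N:1]`, C2-N7 and C8-N1 break, and no bond forms between atoms that were apart. The other changes are changes of order: C2-C5 rises to a double bond, C4-C8 rises to a double bond, C5-C4 drops to a single bond, and N1-N7 rises to a triple bond.

What does the starting ring look like? It holds six atoms, running round as C4, C5, C2, N7, N1, C8 and back to C4. C4 and C5 share the carbon-carbon double bond of the ring, and N7 and N1 share its nitrogen-nitrogen double bond. C2 is a methylene carbon between C5 and N7.

What hangs on that ring? C4 carries a propanoyl group, a ketone with an ethyl group on its far side. C8 carries a methyl group and a hydrogen, and it is the one stereocentre of the ring.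

Where do the pieces of the ring end up? With C2-N7 and C8-N1 broken, N7 and N1 leave as a molecule of nitrogen, `N#N`. The four carbons C2, C5, C4 and C8 remain as an open chain, the diene `[CH2:2]=[CH:5]/[C:4](=[CH:8]/C)C(=O)CC`, with its double bonds at C2-C5 and C4-C8. The ketone stays on C4 and the methyl group stays on C8.

How many steps does this take? The six bond changes belong to one step with one saddle point.

How high does that saddle point stand above the ring?

Each number in a solvent rests on single points at the gas-phase geometries, in electronic energy at B3LYP-D3(BJ)/def2-SVP, and is set against the gas phase; the barrier is counted from the minimum at the reactant end of the path; up to 0.5 kcal/mol counts as about the same.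

The calculation finds a barrier of 7.7 kcal/mol in the gas phase.

For acetonitrile, the conductor-like model raises the barrier by 2.2 kcal/mol; SMD raises it by 2.9 kcal/mol.

For toluene, the conductor-like model raises the barrier by 1.2 kcal/mol; SMD raises it by 1.6 kcal/mol.

Acetonitrile leaves the barrier 1.0 kcal/mol above where toluene leaves it, both in the conductor-like model.

By charge is meant the IAO charge.

The labelled atoms as drawn are the carbons C2, C4, C5 and C8 and the nitrogens N1 and N7; at them C2-N7 and C8-N1 break, C2-C5 rises to a double bond, C4-C8 rises to a double bond, C5-C4 drops to a single bond and N1-N7 rises to a triple bond.

At the transition state the labelled atoms bear about as much charge, signs aside, as at the reactant end of the path.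

Of every 100 steps computed alike whose labelled atoms bear about as much charge, signs aside, at the transition state, acetonitrile in the conductor-like model lowers the barrier in 51, leaves it about the same in 33 and raises it in 16: this step is one of the 16 with the higher barrier; in SMD acetonitrile raises this step's barrier.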